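`[H]/N=C(/C)C(C)[CH:9](N)[OH:3]`

Both reactants are built on the same carbon, C9, which bears an amino group, the hydroxyl oxygen O3 with its hydrogen H3, and one hydrogen, H9. In the reaction `[H]/N=C(/C)C(C)[CH:9](N)[OH:3]>>[H]/N=C(/C)C(C)[C:9](N)=[O:3].[H][H]` the bonds C9-H9 and O3-H3 break, H3-H9 forms, and C9-O3 rises to a double bond; the four reacting atoms make up a ring of four at the saddle point. The products are an amide and dihydrogen. The single change between the two members is the fourth group on C9, an atom that itself gives up a bond. In `[H]/N=C(/C)C(C)C(N)O` this group is 3-iminobutan-2-yl, attached through a saturated carbon that carries a methyl group, with the imine carbon one position further out. In `NC(O)/C=C/O` it is 2-hydroxyvinyl (trans), attached through an alkene carbon, with a hydroxyl group on the far carbon of the double bond.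

The forecaster pictured H9 departing with hydride-like character and H3 with proton-like character, so that C9 would become short of electrons. It reasoned that whatever supports such a carbon and a developing amide carbonyl should reduce the barrier. The hydroxyvinyl group was expected to conjugate directly with C9 and to feed electron density into it. To the forecaster the iminobutyl group offered nothing of this kind, since its attachment point is saturated. One would therefore expect the hydroxyvinyl member to have the lower barrier, with a gap between the two that the forecaster assumed to come from conjugation with the partly formed carbonyl.

For what follows, energies are given in electronic energy at B3LYP-D3/TZVP in the gas phase, unless something else is named, and a barrier is counted from the reactant as the data set optimised it on its own. The energies are the RGD1 data set's own, at B3LYP-D3/TZVP; the set assigned each saddle point to its reaction with a trained classifier and reports no path followed from any of them at a DFT level; bond orders and charges are ours, at B3LYP-D3(BJ)/def2-SVP on the data set's geometries. On the two barriers: the blind forecast that the 2-hydroxyvinyl (trans) member would have the lower barrier holds: the barrier in electronic energy at B3LYP-D3/TZVP in the gas phase (above the reactant as the data set optimised it on its own) for the 3-iminobutan-2-yl member, 78.0 kcal/mol, is higher than that for the 2-hydroxyvinyl (trans) member, 66.7 kcal/mol. The calculation gives the difference directly: the barrier in electronic energy at B3LYP-D3/TZVP in the gas phase (above the reactant as the data set optimised it on its own) of the 3-iminobutan-2-yl member lies 11.3 kcal/mol above that of the 2-hydroxyvinyl (trans) member. On the size of that gap: the blind forecast of 4.0 kcal/mol for the gap by which the 2-hydroxyvinyl (trans) member would lie below the other, both barriers taken in electronic energy at B3LYP-D3/TZVP in the gas phase (above the reactant as the data set optimised it on its own), came out 7.3 kcal/mol too small. The two sides of the step are compared next, and the calculation finds that the reaction energy in electronic energy at B3LYP-D3/TZVP in the gas phase (between the molecules of the two sides, each as the data set optimised it on its own) for the 3-iminobutan-2-yl member, 4.2 kcal/mol, is higher than that for the 2-hydroxyvinyl (trans) member, -1.6 kcal/mol.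

The saddle points are then set side by side; charges are IAO charges and bond orders are Wiberg bond orders in the IAO basis, at B3LYP-D3(BJ)/def2-SVP on the data set's geometries. On their position, the transition state is central in both members. The varied group stands on C9. The bond to ask about next is C9-H9. In one member, at the transition state of the 3-iminobutan-2-yl member, C9-H9 is further along than H3-H9, and at the transition state of the 3-iminobutan-2-yl member, O3-H3 is less advanced than C9-H9. In the other, at the transition state of the 2-hydroxyvinyl (trans) member, C9-H9 is further along than H3-H9, and at the transition state of the 2-hydroxyvinyl (trans) member, C9-H9 is further along than O3-H3. Across the pair, the two members are about the same in the share of its change in bond order that H3-H9 has made, the share of its change in bond order that C9-H9 has made, the charge on C9, the charge on O3 and the charge on H3, all at the transition state. Two quantities remain that differ. For the bond from oxygen to hydrogen, the calculation finds that the share of its change in bond order that O3-H3 has made at the transition state of the 3-iminobutan-2-yl member, 50%, is larger than that at the transition state of the 2-hydroxyvinyl (trans) member, 42%. For the hydrogen that leaves carbon, it finds that the charge on H9 at the transition state of the 2-hydroxyvinyl (trans) member, -0.45 e, is more negative than that at the transition state of the 3-iminobutan-2-yl member, -0.37 e. Which charge on H9 goes with which barrier in this pair? In this pair the lower barrier in electronic energy at B3LYP-D3/TZVP in the gas phase goes with the more negative charge on H9 at the transition state.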